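`[H]/N=[C:9](\C)[CH:3](C)[C:8]#[CH:6].[H][H]`

Six atoms make up the ring in which the bonds change at the saddle point: C9, C3, C8, C6, Ha and Hb. The step brings together `[H]/N=[C:9](\C)[CH:3](C)[C:8]#[CH:6]` and dihydrogen, `[H][H]`. In the imine, C9 carries a methyl group and is joined to C3. C3 bears a methyl group of its own and the alkyne unit, whose carbons are C8 and the terminal C6. The whole change reads `[H]/N=[C:9](\C)[CH:3](C)[C:8]#[CH:6].[H][H]>>[H]/N=[CH:9]\C.C[CH:3]=[C:8]=[CH2:6]`.

Going round the ring, C9-Hb forms and C6-Ha forms, while Hb-Ha breaks and C9-C3 breaks. Each hydrogen atom thus ends on a different fragment. The triple bond C6-C8 drops to a double bond, and C3-C8 rises to a double bond. What leaves is an imine, `[H]/N=C\C`, and an allene, `C=C=CC`.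

The saddle point and the minima on both sides were optimised at B3LYP-D3(BJ)/def2-SVP in the gas phase; the two other levels are single points on those structures. How high is the barrier of such a step, and by how much does its value depend on the level named with it? What energy separates the two sides? As a convention for what comes next, energies are given in electronic energy at B3LYP-D3(BJ)/def2-SVP in the gas phase, unless something else is named, and a barrier is counted from the separated molecules.

The shifts are taken before the barriers themselves. For this saddle point, going from B3LYP-D3(BJ)/def2-SVP to M06-2X/def2-TZVP//B3LYP-D3(BJ)/def2-SVP, in electronic energy in the gas phase, raises the barrier, counted from the separated molecules, by 10.1 kcal/mol. For the second of the single-point levels, going from B3LYP-D3(BJ)/def2-SVP to ωB97M-V/def2-TZVP//B3LYP-D3(BJ)/def2-SVP, in electronic energy in the gas phase, raises the barrier, counted from the separated molecules, by 10.1 kcal/mol.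

Now the barriers, in the same order of levels: keeping the structures of the saddle point and of the minima on both sides as B3LYP-D3(BJ)/def2-SVP gave them, the barrier in electronic energy above the separated molecules in the gas phase is 55.1 kcal/mol at B3LYP-D3(BJ)/def2-SVP, 65.2 kcal/mol at M06-2X/def2-TZVP and 65.2 kcal/mol at ωB97M-V/def2-TZVP.

The products remain to be placed against the starting molecules. The geometry's own level yields a reaction energy in electronic energy between the separate, relaxed molecules of the two sides at B3LYP-D3(BJ)/def2-SVP in the gas phase that comes to -13.2 kcal/mol. The next calculation gives a reaction energy in electronic energy between the separate, relaxed molecules of the two sides at M06-2X/def2-TZVP//B3LYP-D3(BJ)/def2-SVP in the gas phase that comes to -10.3 kcal/mol. The remaining single points lead to a reaction energy in electronic energy between the separate, relaxed molecules of the two sides at ωB97M-V/def2-TZVP//B3LYP-D3(BJ)/def2-SVP in the gas phase that comes to -11.3 kcal/mol.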